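Look at the board with me. Here is the step as drawn: `N#CC[N:7]=[N+:6]=[N-:8].CC(=O)c1ccc(C[C:1]#[CH:2])cc1>>CC(=O)c1ccc(C[c:1]2[n:8][n:6][n:7](CC#N)[cH:2]2)cc1`. Start with the azide, `N#CC[N:7]=[N+:6]=[N-:8]`. It is a chain of three nitrogens: N7 carries a methylene group, and that methylene carries the cyano group; N6 stands in the middle of the chain, and N8 stands at its open end. Now the alkyne, `[CH:2]#[C:1]Cc1ccc(C(C)=O)cc1`. C2 carries a hydrogen. C1 carries a methylene group, and that methylene leads to a benzene ring with an acetyl group at the opposite ring position. Now the product, `CC(=O)c1ccc(Cc2cn(CC#N)nn2)cc1`. It holds a five-membered ring.

Two bonds form to get there: N7-C2 forms, and N8-C1 forms. Read the labels with care: the nitrogen with the methylene group goes to the carbon with the hydrogen, and the nitrogen at the open end goes to the carbon with the methylene group. In the drawn product, the methylene with the cyano group stands on N7, the methylene leading to the benzene ring stands on C1, and C2 keeps its hydrogen. The cyano group and the acetyl group stand outside the ring.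

The step drawn here, read from left to right, is a 1,3-dipolar cycloaddition of an azide to an alkyne.

You have the structures now, and two conventions hold for all that comes. The setting, unless another is named: electronic energy, B3LYP-D3(BJ)/def2-SVP, the gas phase, with a barrier measured from the complex of the two partners. The bond orders are of Wiberg's kind, in the IAO basis.

Begin with the atom pairs N7 and C2, N8 and C1. The point at 2% of the stretch of the path in which the bonds change has an electronic energy at B3LYP-D3(BJ)/def2-SVP in the gas phase of 14.2 kcal/mol above the complex of the two partners, with 2.47 Å for N7-C2 (bond order 0.07), 2.53 Å for N8-C1 (0.07).

With those two pairs in view, where does the transition state lie? The transition state lies at 29% of the stretch of the path in which the bonds change.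

How high is the barrier on the way to N7-C2 and N8-C1? The calculation gives a 20.5 kcal/mol barrier at B3LYP-D3(BJ)/def2-SVP in the gas phase, in electronic energy, above the complex of the two partners. Right beside it stands a 24.6 kcal/mol barrier at ωB97M-V/def2-TZVP//B3LYP-D3(BJ)/def2-SVP in the gas phase, in electronic energy, above the complex of the two partners.

How far have the bond changes at N7 and C2, N8 and C1 come at the transition state? Judged by how far the bond changes have come at the transition state, 22% on average (under 40% early, over 60% late), the transition state is early; the per cent of the stretch says where it lies on the way, which is another measure. The path runs in one stage.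

Now return to N7-C2 and N8-C1, and read both bonds once more. The point at 97% of the stretch of the path in which the bonds change has an electronic energy at B3LYP-D3(BJ)/def2-SVP in the gas phase of 52.4 kcal/mol below the complex of the two partners, with 1.47 Å for N7-C2 (bond order 1.15), 1.40 Å for N8-C1 (1.24).

The point at 97% of that stretch is not the path's end: its energy stands 15.7 kcal/mol above the minimum at the product end of the path. Over the whole step, the calculation finds a reaction energy of -68.1 kcal/mol at B3LYP-D3(BJ)/def2-SVP in the gas phase, in electronic energy, between the minima at the two ends of the path.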